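Which bonds have to be made and broken in `FC(F)(F)[C:7]#[N+:8][O-:5].C1C[C:2](=[O:4])C1>>FC(F)(F)[C:7]1=[N:8][O:5][C:2]2(CCC2)[O:4]1`, and what does each molecule bring to them?

The bonds to be made are C7-O4 and O5-C2; the bonds to be reduced are C7-N8, from triple to double, and O4-C2, which drops to a single bond.

The step drawn here, read from left to right, is a 1,3-dipolar cycloaddition of a nitrile oxide to a carbonyl group.

On the left stands the nitrile oxide `[O-:5][N+:8]#[C:7]C(F)(F)F`, a chain of three atoms in which C7 is joined to N8 and N8 is joined to O5 by a single bond. C7 carries the trifluoromethyl group, N8 a formal positive charge and O5 a formal negative charge. Its partner `[O:4]=[C:2]1CCC1` is cyclobutanone, a four-membered carbon ring. Its carbonyl carbon C2 holds O4 and has a methylene carbon of the ring on each side. On the right stands one molecule, `FC(F)(F)[C:7]1=[N:8][O:5][C:2]2(CCC2)[O:4]1`, and it has no formal charges. Its new five-membered ring runs C7, N8, O5, C2, O4 and back to C7. C2 is the spiro atom shared with the four-membered ring, and it carries two oxygens and two methylene carbons.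

The two levels differ in how the energy is computed, not in the structures: the geometries are those of B3LYP-D3(BJ)/def2-SVP; each reaction energy is taken between the separate, relaxed molecules of the two sides; electronic energies in the gas phase are used throughout.

For this step the calculation gives a reaction energy of -33.5 kcal/mol at B3LYP-D3(BJ)/def2-SVP and of -41.5 kcal/mol at ωB97M-V/def2-TZVP; the shift is -8.0 kcal/mol.

For this class (73 counted steps), shifts run from -9.0 kcal/mol to -6.8 kcal/mol in eight cases of ten, with a median of -7.9 kcal/mol; this step is among those counted and lies inside that span.

With a further step of this class in hand, take 7.9 kcal/mol off its reaction energy at B3LYP-D3(BJ)/def2-SVP to estimate the one at ωB97M-V/def2-TZVP, usually to within 1.1 kcal/mol, as far as that span reaches from the median; that margin is on the change of level alone.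

This step by the rule: -33.5 kcal/mol less 7.9 kcal/mol comes to -41.4 kcal/mol, against -41.5 kcal/mol at ωB97M-V/def2-TZVP; the difference, 0.1 kcal/mol, is inside the margin.

How often such an estimate holds was counted on some computed cases of the class; for further cases it may hold less often.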